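`Cl[C:1]1=[CH:7][CH2:9][C:3](=[O:5])[CH2:4]1>>[O+:5]#[C-:3].Cl[C:1]([CH:7]=[CH2:9])=[CH2:4]`

`CC(C)C[C:1]1=[CH:7][CH2:9][C:3](=[O:5])[CH2:4]1>>CC(C)C[C:1]([CH:7]=[CH2:9])=[CH2:4].[C-:3]#[O+:5]`

As drawn, from left to right, either reaction is a cheletropic loss of carbon monoxide from a cyclic ketone to a diene.

The two structures differ at a single position: the chlorine on C1 of the chloro member is replaced by an isobutyl group in the isobutyl member. Each reactant is a cyclic ketone with a five-membered ring and one carbon-carbon double bond in that ring. Around the ring, C1 is double-bonded to C7, C7 is bonded to the methylene carbon C9, and C9 is bonded to the carbonyl carbon C3, which bears O5. C3 is also bonded to the methylene carbon C4, and C4 is bonded to C1. C9-C3 and C4-C3 break in both reactions. C9-C7 rises to a double bond, C1-C4 rises to a double bond, and C7-C1 drops to a single bond. C3 and O5 leave as carbon monoxide, with C3-O5 drawn there as a triple bond. The varied group sits on C1, an atom of neither breaking bond; C1 is next to C4, one end of a breaking bond, and C7 stands between C1 and C9. The other product is an open chain of four carbons, C4, C1, C7 and C9, a diene that carries the chlorine or the isobutyl group on C1.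

The zero of both barriers is the reactant at its lowest located minimum; the energies in both media rest on the geometries optimised in the gas phase; the barriers are told in electronic energy, all of them at B3LYP-D3(BJ)/def2-SVP; no lower barrier is named where the two lie within 1.0 kcal/mol. In the gas phase the barrier is 53.4 kcal/mol for the chloro member and 54.4 kcal/mol for the isobutyl member; the gap, 1.0 kcal/mol, is too close to call. The chloro member comes to a barrier of 54.5 kcal/mol in a conductor-like polarizable continuum model of toluene, the isobutyl member to one of 55.6 kcal/mol; the gap is 1.1 kcal/mol, and the lower barrier is the chloro member's. Between the gas phase and the conductor-like model of toluene the two barriers move by +1.1 kcal/mol (the chloro member) and +1.2 kcal/mol (the isobutyl member): the gap (the isobutyl member's barrier less the chloro member's) goes from +1.0 kcal/mol to +1.1 kcal/mol and so moves by 0.1 kcal/mol. Taking the counted pairs of the class together, 320 pairs of 264 reactions, the median size of a barrier's move is 1.1 kcal/mol, that of a gap's move 0.1 kcal/mol; 0.3 kcal/mol or less holds for eight of ten gaps; where the gap is called in the gas phase, in 131 pairs, the order holds in the conductor-like model of toluene in 122, turns in none and is too close to call in 9; this pair is one of those counted. When a further pair of the class is taken up, the gap in the gas phase stands for the gap in the conductor-like model of toluene, give or take 0.3 kcal/mol in eight cases of ten; against a gap's 0.1 kcal/mol, a barrier's own median move is 1.1 kcal/mol: twice as much or more; these numbers leave aside how near the continuum model comes to the truth. For this pair the gap's move is 0.1 kcal/mol: within the 0.3 kcal/mol of eight in ten; the order of the two is too close to call in the gas phase and called in the conductor-like model of toluene, with the chloro member the lower.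

How often such an estimate holds was counted on some computed cases of the class; for further cases it may hold less often.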